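`C[N:7](C)Cc1c(F)c(F)c(F)c(F)c1F.N#C[CH2:6][Br:5]`

Read the drawing before anything else. N7 of the amine carries two methyl groups and a methylene that leads on to a ring with five fluorine atoms. C6 of the other partner carries a cyano group and Br5. The step as drawn is `C[N:7](C)Cc1c(F)c(F)c(F)c(F)c1F.N#C[CH2:6][Br:5]>>C[N+:7](C)(Cc1c(F)c(F)c(F)c(F)c1F)[CH2:6]C#N.[Br-:5]`. On the right of the arrow, N7 carries four carbon groups and a positive charge, and Br5 stands alone as bromide. N7-C6 forms and C6-Br5 breaks.

As drawn, from left to right, this step is a Menshutkin reaction (an amine with an alkyl halide).

From the structures one would expect a single transition state and no intermediate, a path of one stage. The forecaster reasoned that the fluorines would draw electron density away from N7 and leave it a weaker nucleophile. It reasoned that the cyano group and a good leaving group should ease the attack on C6, while the weakened amine should make that attack harder. The forecaster judged that these opposing effects would fix the height of the barrier. The forecaster argued that N7-C6 would have to form a fair way before C6-Br5 could let go, so it expected N7-C6 to change first. It thought that charges growing out of neutral partners would make the transition state late.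

Now to what the calculation has to say. Unless something else is named, an energy here is an electronic energy at B3LYP-D3(BJ)/ma-def2-SVP (with p functions on hydrogen) in a conductor-like polarizable continuum model of acetonitrile, and a barrier is counted from the complex of the two partners; the geometries were optimised in that medium too. Charges are IAO charges and bond orders are Wiberg bond orders in the IAO basis.

Take the three atoms N7, C6 and Br5: at 2% of the stretch of the path in which the bonds change the electronic energy at B3LYP-D3(BJ)/ma-def2-SVP (with p functions on hydrogen) in a conductor-like polarizable continuum model of acetonitrile is 3.0 kcal/mol above the complex of the two partners, with N7-C6 at 2.63 Å (bond order 0.05), C6-Br5 at 2.05 Å (0.88).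

Where does the transition state lie on this stretch? The transition state lies at 43% of the stretch of the path in which the bonds change. Turning to the character of that transition state, the blind forecast that the transition state would be late does not hold: the two forming and breaking bonds have made 41% of their change in bond order at the transition state, on average: by that measure (under 40% early, over 60% late) it is central; where it lies on the way, in per cent of the stretch, is another measure.

How high is the climb? It comes out as a barrier in electronic energy above the complex of the two partners at ωB97M-V/def2-TZVP//B3LYP-D3(BJ)/ma-def2-SVP (with p functions on hydrogen) in a conductor-like polarizable continuum model of acetonitrile that comes to 18.2 kcal/mol. Beside it stands a barrier in electronic energy above the complex of the two partners at B3LYP-D3(BJ)/ma-def2-SVP (with p functions on hydrogen) in a conductor-like polarizable continuum model of acetonitrile that comes to 10.8 kcal/mol. The blind forecast of 21.0 kcal/mol for the barrier in electronic energy above the complex of the two partners at B3LYP-D3(BJ)/ma-def2-SVP (with p functions on hydrogen) in a conductor-like polarizable continuum model of acetonitrile came out 10.2 kcal/mol too high.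

The blind forecast that the path would run in one stage holds: the path has a single stage. As for the sequence of the two bonds, the forecast that N7-C6 would change before C6-Br5 along the path stays open: the calculation does not settle it.

Back to N7-C6 and C6-Br5 on the far side of the transition state: at 99% of the stretch of the path in which the bonds change the electronic energy at B3LYP-D3(BJ)/ma-def2-SVP (with p functions on hydrogen) in a conductor-like polarizable continuum model of acetonitrile is 10.3 kcal/mol below the complex of the two partners, with N7-C6 at 1.62 Å (bond order 0.86), C6-Br5 at 2.93 Å (0.05).

The point at 99% of that stretch is not the path's end: its energy stands 8.9 kcal/mol above the minimum at the product end of the path. The calculation gives a reaction energy of -19.2 kcal/mol in electronic energy between the minima at the two ends of the path at B3LYP-D3(BJ)/ma-def2-SVP (with p functions on hydrogen) in a conductor-like polarizable continuum model of acetonitrile.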